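Student: What happens along the step `CC(=O)N(C)c1cccc(-[n:5]2[n:4][n:2][c:9](C)[n:8]2)c1>>CC(=O)N(C)c1cccc([N-:5][N+:8]#[C:9]C)c1.[N:4]#[N:2]`, and how high does it climb?

Tutor: Start with what the drawing shows. The central ring has five members, four nitrogens and one carbon. N5 carries the aryl ring, and that aryl ring holds, meta to N5, an acetamide group whose nitrogen bears a methyl group. C9 carries a methyl group. N8 is bonded to both N5 and C9. N4 is bonded to N5, N2 is bonded to C9, and N4 and N2 are bonded to each other. On the right of the arrow, N4 and N2 have left as dinitrogen, and N5, N8 and C9 remain joined in one chain on the aryl ring. Two bonds break: N5-N4 and C9-N2. The step drawn here, read from left to right, is a loss of dinitrogen from a 2,5-disubstituted tetrazole to a nitrile imine.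

What should one expect from these structures alone? The forecaster reasoned that the ring would have to give up a good deal of stabilization before N4 and N2 could depart, and that the barrier would reflect this cost. A nitrogen-nitrogen single bond in the ring should be weaker than the carbon-nitrogen bond, so N5-N4 was expected to stretch ahead of C9-N2. The forecaster thought that stretching N5-N4 would let N5 take on negative charge with help from the arene. The forecaster pictured both bonds breaking in one event with no intermediate, so that the path would run in one stage. The forecaster judged that two bonds would have to stretch before dinitrogen paid back, so the transition state should be central.

Now follow the path itself. Unless something else is named, an energy here is an electronic energy at B3LYP-D3(BJ)/def2-SVP in the gas phase, and a barrier is counted from the minimum at the reactant end of the path. Bond orders are Wiberg bond orders in the IAO basis. Take C9-N2 and N5-N4 on the climb: 25% into the stretch of the path in which the bonds change, the electronic energy at B3LYP-D3(BJ)/def2-SVP in the gas phase stands at 26.3 kcal/mol above the minimum at the reactant end of the path; C9-N2 is 1.40 Å long (bond order 1.14), N5-N4 is 1.80 Å long (0.74).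

Do the two bonds change together, or one after the other? The blind forecast that N5-N4 would change before C9-N2 along the path holds: along the path N5-N4 changes before C9-N2. N5-N4 reaches half of its change at 32% of the stretch of the path in which the bonds change, and C9-N2 reaches half of its change at 55% of that stretch. As for the shape of the path, the blind forecast that the path would run in one stage holds: the path has a single stage.

Where does the transition state lie? The transition state lies at 60% of the stretch of the path in which the bonds change. The blind forecast that the transition state would be central does not hold: judged by how far the bond changes have come, the transition state is late.

How high is that saddle? The calculation gives a barrier of 38.3 kcal/mol in electronic energy above the minimum at the reactant end of the path at B3LYP-D3(BJ)/def2-SVP in the gas phase. Beside it stands a barrier of 45.8 kcal/mol in electronic energy above the minimum at the reactant end of the path at ωB97M-V/def2-TZVP//B3LYP-D3(BJ)/def2-SVP in the gas phase. On the height, the blind forecast of 40.0 kcal/mol for the barrier in electronic energy above the minimum at the reactant end of the path at B3LYP-D3(BJ)/def2-SVP in the gas phase lies 1.7 kcal/mol over the calculated value and counts as a hit.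

Now look at C9-N2 and N5-N4 once more: 76% into the stretch of the path in which the bonds change, the electronic energy at B3LYP-D3(BJ)/def2-SVP in the gas phase stands at 34.0 kcal/mol above the minimum at the reactant end of the path; C9-N2 is 2.06 Å long (bond order 0.23), N5-N4 is 2.30 Å long (0.17). The point at 76% of that stretch is not the path's end: its energy stands 16.6 kcal/mol above the minimum at the product end of the path. The whole step carries a 17.4 kcal/mol reaction energy in electronic energy between the minima at the two ends of the path at B3LYP-D3(BJ)/def2-SVP in the gas phase.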